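Question: which bonds change in `[CH2:9]=[S+:1][O-:3].C/[CH:8]=[CH:2]\C(F)(F)F>>C[C@H:8]1[O:3][S:1][CH2:9][C@H:2]1C(F)(F)F`, and how high is the barrier of this step?

At the saddle point the reacting atoms form a ring of five atoms, C9, S1, O3, C8 and C2, and the transition state is endo. Three of these atoms come from `[CH2:9]=[S+:1][O-:3]`. In that molecule C9 is a methylene end joined to S1 by a double bond, S1 bears the positive formal charge, and O3 is joined to S1 by a single bond and bears the negative formal charge. The other two atoms come from `C/[CH:8]=[CH:2]\C(F)(F)F`, where C8 and C2 are the carbons of the double bond. C8 bears a methyl group, C2 bears the trifluoromethyl group, and as drawn the two groups stand on the same side of that double bond.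

Now read the labels across the arrow. The product is `C[C@H:8]1[O:3][S:1][CH2:9][C@H:2]1C(F)(F)F`, drawn with no formal charges. Read around its ring, O3 is bonded to S1 and C8, C8 to C2, C2 to C9, and C9 to S1. Two bonds therefore form. C9-C2 forms at the carbon that bears the trifluoromethyl group. O3-C8 forms at the carbon that bears the methyl group. C9-S1 drops to a single bond. C2-C8 drops to a single bond. S1-O3 is drawn single on both sides of the arrow. Every bond of the product ring is single as drawn, and C8 and C2 are drawn as stereocentres. What remains is the height of the barrier for this step.

Each number in a solvent rests on single points at the gas-phase geometries, in electronic energy at B3LYP-D3(BJ)/def2-SVP, and is set against the gas phase; the barrier is counted from the complex of the two partners; up to 0.5 kcal/mol counts as about the same. For this step the calculation gives a barrier of 14.0 kcal/mol in the gas phase. For acetonitrile, the conductor-like model raises the barrier by 0.6 kcal/mol; SMD lowers it by 0.1 kcal/mol: the second counts as about the same as in the gas phase. For toluene, the conductor-like model raises the barrier by 0.3 kcal/mol; SMD lowers it by 0.1 kcal/mol: both count as about the same as in the gas phase. Between the two solvents in the conductor-like model the barrier differs by 0.3 kcal/mol, which counts as about the same. By charge is meant the IAO charge. The labelled atoms are C9, S1 and O3 of the methylene partner and C8 and C2 of the double bond; at them C9-C2 forms, O3-C8 forms, C9-S1 drops to a single bond and C2-C8 drops to a single bond. At the transition state the labelled atoms bear 0.46 e less charge, signs aside, than at the reactant end of the path. Of every 100 steps computed alike whose labelled atoms bear over 0.10 e less charge, signs aside, at the transition state, acetonitrile in the conductor-like model lowers the barrier in 31, leaves it about the same in 35 and raises it in 34: this step is one of the 34 with the higher barrier; in SMD acetonitrile leaves this step's barrier about the same. Oxidised sulfur needs a larger basis than def2-SVP. B3LYP-D3(BJ)/def2-SVP puts this step's gas-phase barrier too low: on the same geometries ωB97M-V/def2-TZVP gives 22.1 kcal/mol.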